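How high is the barrier of this one step?

I write the step down as drawn: `O=C1Nc2nc(ccc2SC1)CN[C@@H]1CC[C@H](OC1)[C@@H:4]([C@H:9]([O:8][C:6](=[O:7])C)c1c2nc(ccc2ccc1)OC)O>>C1[C@@H](CC[C@H](O1)/[C:4](O)=[CH:9]/c1cccc2c1nc(OC)cc2)NCc1nc2NC(CSc2cc1)=O.[OH:7][C:6](=[O:8])C`

In kind, the step is a loss of acetic acid from an acetate.

I read the labels on the left. C9 carries the acetate oxygen O8. O8 is bonded to the acetyl carbon C6, and C6 carries the carbonyl oxygen O7. C9 also carries the methoxyquinoline ring system. C4 is bonded to C9. C4 bears H4, a hydroxyl group and a saturated oxygen ring.

Now the right side. The former H4 sits on O7 in acetic acid. C9 and C4 are joined by a double bond, and the hydroxyl group stays on C4. So the product beside acetic acid is an enol.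

I count the changes. Two bonds break and one forms. C9-O8 breaks. C4-H4 breaks. O7-H4 forms. The acetate oxygens also trade roles. C6-O7 falls to a single bond, and O8-C6 turns into a double bond. C9-C4 turns into a double bond as well.

That gives me my questions. How long are the three reacting bonds at the saddle point? How much of each bond is there? What happens inside the acetate unit? How large is the barrier, and where do the products lie?

GFN2-xTB supplied the Wiberg bond orders.

I take the lengths for scale. The two breaking bonds give me C9-O8 at 1.46 Å at the start of the path and C4-H4 at 1.09 Å at the path's start. Acetic acid gives me O7-H4 at 0.98 Å at the product end.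

Now the saddle point. The three reacting bonds come out at 1.45 Å for O7-H4 and 2.17 Å for C9-O8 and 1.24 Å for C4-H4 at the saddle point. Next I want the bond orders of the same three. The calculation shows a bond order of 0.20 for C9-O8, a bond order of 0.52 for C4-H4 and a bond order of 0.27 for O7-H4.

What about the acetate unit? I get a bond order of 1.40 for C6-O7 and a bond order of 1.51 for O8-C6. One bond remains, the one between the two carbons. Here I get a bond order of 1.28 for C9-C4.

The geometry is done. I turn to the energies.

A neural network potential named OrbMol v2 yielded geometries and energies. The potential stands in for ωB97M-V in def2-TZVPD. Electronic energies were corrected by a small network taught on related steps at the potential's target DFT level. Values are gas-phase free energy (low modes treated after Grimme, 298 K, 1 atm), counted from the path's first minimum.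

My opening question has its answer: this step has a 39.0 kcal/mol barrier. The path began from a single initial conformer.

Where do the enol and acetic acid lie? For these products I have a -9.7 kcal/mol reaction energy between the minima at either end, the products staying together as one complex. Thermal terms stem from the uncorrected potential.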